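At the reactant end of the path no bond has started to change, and the molecule is still one closed ring: `CO[C:6]1=[CH:9][CH:5]=[CH:1][CH2:8][S:2](=O)(=O)[CH2:10]1`. Going round from the sulfur, the ring runs S2, C8, C1, C5, C9, C6, C10 and back to S2. That makes seven ring atoms, six carbons and one sulfur. S2 carries two oxygens, each drawn with a double bond, and its two carbon neighbours are C8 and C10, both methylene carbons. The ring's two carbon-carbon double bonds are C1-C5 and C9-C6, joined through the single bond C5-C9. The whole step as drawn: `CO[C:6]1=[CH:9][CH:5]=[CH:1][CH2:8][S:2](=O)(=O)[CH2:10]1>>CO[C:6](/[CH:9]=[CH:5]\[CH:1]=[CH2:8])=[CH2:10].O=[S:2]=O`. The step drawn here, read from left to right, is a cheletropic loss of sulfur dioxide from a 2,7-dihydrothiepine 1,1-dioxide to a hexa-1,3,5-triene whose middle double bond is cis along the chain.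

The products are `[CH2:8]=[CH:1]/[CH:5]=[CH:9]\[C:6](=[CH2:10])OC` and `O=[S:2]=O`, both neutral as drawn, like the reactant. Two bonds break, C8-S2 and C10-S2, and these are the only two bonds that S2 has to carbon. The sulfur leaves with both of its oxygens still on it. No new connection appears between atoms that were apart in the ring: the six carbons stay one chain, C8, C1, C5, C9, C6, C10, now open at both ends. What changes along that chain is where the double bonds are drawn. C8-C1 rises to a double bond. C5-C9 rises to a double bond. C6-C10 rises to a double bond. C1-C5 drops to a single bond. C9-C6 drops to a single bond. C8 and C10 end up as the two methylene ends of the triene, and C6 and C1 stand cis across C5-C9.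

Now the groups at the reacting atoms. The carbon chain has one substituent, the methoxy group, and it sits on C6. C6 is bonded directly to C10, so the methoxy group stands next to one of the two carbons that lose the sulfur. It stays on C6 in the product, where C6 is the inner carbon of the C6-C10 double bond. On the other side of the ring, C8 is bonded to C1, which carries one hydrogen and no other group. C5 and C9 also carry one hydrogen each. C8 and C10 carry two hydrogens each. The two breaking bonds therefore have different neighbours as drawn: C10-S2 has the methoxy-bearing C6 beside it, and C8-S2 has C1.

Energies are electronic, at B3LYP-D3(BJ)/def2-SVP in the gas phase, counted from the minimum at the reactant end of the path; how far a bond has come means the share made of its change in Wiberg bond order between the path's two ends. The barrier comes to 15.5 kcal/mol, the reaction energy to +7.6 kcal/mol. The saddle point in numbers: C8-S2 2.50 Å (bond order 0.21) and C10-S2 2.08 Å (bond order 0.47). At the saddle point the two breaking bonds have come 56% of their way on the mean; its class, 106 steps computed alike, has a median of 64%, with eight of ten from 59% to 67%: this step lies under the lower end of that span. Up to a reaction energy of +12.3 kcal/mol, their median, these steps make up the less uphill half, with saddle points at a median of 63%; the other half at 65%: 2 points apart, the less uphill half the less far along, but step by step the tie is weak (a correlation of +0.47 between reaction energy and progress; under +0.50): in this class the two halves do not part clearly; this step is of the less uphill half. Three classes, computed alike and ordered by their median reaction energies, each with that median and, behind it, the median of how far the bonds have come at its saddle points: a 1,3-dipolar cycloaddition of a nitrile imine to a carbonyl group, 66 steps: -43.4 kcal/mol, 26%; a [2+2] cycloaddition of two ketenes to a 4-alkylidene beta-lactone (the diketene type), 119 steps: -30.8 kcal/mol, 33%; this step's class, 106 steps: +12.3 kcal/mol, 64%. In this step's class the bonds have come within 5 points of the class's median in eight of ten or more of the steps: so much to allow for on a next step of the class. With the geometries unchanged, a better level, ωB97M-V/def2-TZVP, gives this step a barrier of 31.1 kcal/mol and a reaction energy of +18.4 kcal/mol. At ωB97M-V/def2-TZVP the median reaction energy for this step's class would be about +22 kcal/mol in place of +12.3 kcal/mol.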